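We stand at the reactant end of the path, with nothing formed yet, and write the whole reaction on the board: `CC(C)(C)OC(=O)[CH:8]=[N+:4]=[N-:3].C[C:6]#[C:1]C(F)F>>CC(C)(C)OC(=O)[C@@H:8]1[N:4]=[N:3][C:6](C)=[C:1]1C(F)F`. As drawn, from left to right, this step is a 1,3-dipolar cycloaddition of a diazo compound to an alkyne.

Let us read the left side atom by atom. In the first molecule, C8 carries one hydrogen and the carbonyl carbon of a tert-butyl ester. C8 is double-bonded to N4, and N4 is double-bonded to the terminal atom N3. In the second molecule, C6 and C1 are joined by a triple bond. C6 carries a methyl group and C1 carries a difluoromethyl group.

Now the right side. Two bonds form: C8-C1 is one new bond and N3-C6 is the other. The product has a ring of five atoms, running C8, N4, N3, C6, C1 and back to C8. In that ring, C8-N4 drops to a single bond, and C1-C6 is drawn as a double bond. The ester group stays on C8, and the methyl and difluoromethyl groups stay on C6 and C1.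

Several things are open at this stage, and we ask each of them where we reach it on the path. We need two conventions on the board for that. For the heights, unless the sentence names something else, read every energy as electronic energy at B3LYP-D3(BJ)/def2-SVP in the gas phase and every barrier as measured from the complex of the two partners. For the bonds, the bond orders are of Wiberg's kind, in the IAO basis.

We look at the two gaps that have to close, C8-C1 and N3-C6. The point at 3% of the stretch of the path in which the bonds change has an electronic energy at B3LYP-D3(BJ)/def2-SVP in the gas phase of 14.5 kcal/mol above the complex of the two partners, with 2.57 Å for C8-C1 (bond order 0.06), 2.59 Å for N3-C6 (0.06).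

We walk on along the path with our eyes on C8, C1, N3 and C6. Where along the stretch does the transition state lie? 34% of the stretch of the path in which the bonds change lies before the transition state. How far have the bond changes come at that saddle point? Judged by how far the bond changes have come at the transition state, 28% on average (under 40% early, over 60% late), the transition state is early; the per cent of the stretch says where it lies on the way, which is another measure. How high is the pass? The calculation has a barrier of 22.2 kcal/mol in electronic energy above the complex of the two partners at B3LYP-D3(BJ)/def2-SVP in the gas phase. Beside it stands a barrier of 23.5 kcal/mol in electronic energy above the complex of the two partners at ωB97M-V/def2-TZVP//B3LYP-D3(BJ)/def2-SVP in the gas phase. The path has a single stage.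

Then we cross to the far side of the transition state and turn to C8-C1 and N3-C6 again. The point at 74% of the stretch of the path in which the bonds change has an electronic energy at B3LYP-D3(BJ)/def2-SVP in the gas phase of 3.8 kcal/mol below the complex of the two partners, with 1.73 Å for C8-C1 (bond order 0.84), 1.84 Å for N3-C6 (0.77). The point at 74% of that stretch is not the path's end: its energy stands 35.7 kcal/mol above the minimum at the product end of the path. For the step as a whole, we write down a reaction energy that comes to -39.5 kcal/mol in electronic energy between the minima at the two ends of the path at B3LYP-D3(BJ)/def2-SVP in the gas phase.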